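All the forecaster could see was a drawing: two molecules, the product, and which bonds change. No energy, no distance and no charge from the calculation reached it.

On the whiteboard the step goes like this: `C[N-:2][N+:9]#[C:6]c1ccc([N+](=O)[O-])cc1.CS[C:3]#[CH:7]>>CS[c:3]1[n:2](C)[n:9][c:6](-c2ccc([N+](=O)[O-])cc2)[cH:7]1`. The step drawn here, read from left to right, is a 1,3-dipolar cycloaddition of a nitrile imine to an alkyne. Partner A is `C[N-:2][N+:9]#[C:6]c1ccc([N+](=O)[O-])cc1`, which bears N2, C6 and N9, and partner B is `[CH:7]#[C:3]SC`, which bears C3 and C7.

Walk along partner A from the methyl end. N2 carries the methyl group and the formal negative charge, N9 carries the formal positive charge, and a triple bond joins N9 to C6. C6 carries the aryl ring, and the nitro group stands para on that ring. Partner B is a methylthio group on C3, a triple bond from C3 to C7, and one hydrogen on C7. Two bonds form, C6-C7 and N2-C3, and the product has a ring of five atoms: N2, N9, C6, C7 and C3. The methyl group stays on N2, the sulfur group stays on C3, and the aryl ring stays on C6. Anyone who draws rings for a living can read that much off the page.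

The forecaster argued that the nitro-aryl group would drain charge from partner A and leave C6 as its electrophilic end. It reasoned that the sulfur lone pair would feed the triple bond and make C7 the nucleophilic end of partner B. The forecaster concluded that C6 and C7 should make the leading contact while N2 and C3 should lag. It expected C6-C7 to be clearly the shorter distance at the saddle point and N2-C3 to remain long. The forecaster judged the dipole reactive and the alkyne a modest partner; it expected the match of the two ends to bring the barrier down. The forecaster then guessed a figure for the barrier counted from the complex of the two partners. The forecaster concluded that the transition state should be early, since the new bonds would still be long and the new ring would pay back a great deal of energy.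

Now the calculation. The search ends on a saddle point with a single imaginary frequency of 314i cm-1, and the path runs in one stage. The first thing to check on that structure is the carbon-carbon gap. The optimised saddle point has a C6-C7 distance of 2.29 Å at the transition state. The forecast of 2.20 Å for C6-C7 is 0.09 Å shorter than the calculated value and counts as a hit. Then comes the carbon-nitrogen gap. The other new bond stands at an N2-C3 distance of 2.56 Å. The forecast of 2.60 Å for N2-C3 is 0.04 Å longer than the calculated value and counts as a hit. For scale, the finished ring has a C6-C7 distance of 1.42 Å at the product end of the path and an N2-C3 distance of 1.37 Å.

The next question is the height of the climb. Barriers are counted from the complex of the two partners; unless something else is named they are given in electronic energy, in the gas phase, at ωB97M-V/def2-TZVP//B3LYP-D3(BJ)/def2-SVP. With the saddle point and the minima on both sides kept as optimised at B3LYP-D3(BJ)/def2-SVP, the barrier in electronic energy above the complex of the two partners in the gas phase comes to 7.5 kcal/mol at B3LYP-D3(BJ)/def2-SVP, 6.5 kcal/mol at B3LYP-D3(BJ)/6-31G(d), 11.2 kcal/mol at M06-2X/def2-TZVP, 6.6 kcal/mol at PBE0-D3(BJ)/def2-SVP and 9.6 kcal/mol at ωB97M-V/def2-TZVP. The blind forecast of 12.0 kcal/mol for the barrier in electronic energy above the complex of the two partners at ωB97M-V/def2-TZVP//B3LYP-D3(BJ)/def2-SVP in the gas phase lies 2.4 kcal/mol over the calculated value.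

Next comes the price of pulling each partner out of its resting shape. The electronic distortion energy of partner A at B3LYP-D3(BJ)/def2-SVP in the gas phase, 8.8 kcal/mol, is larger than that of partner B, 4.3 kcal/mol. The other side of the ledger is an electronic interaction energy of -12.0 kcal/mol between the two distorted partners at the transition state at B3LYP-D3(BJ)/def2-SVP in the gas phase. Over the full step the calculation arrives at a reaction energy of -111.8 kcal/mol in electronic energy between the minima at the two ends of the path at ωB97M-V/def2-TZVP//B3LYP-D3(BJ)/def2-SVP in the gas phase.

Where has the charge gone by the saddle point, and how much of each bond has changed? The charges are IAO charges and the bond orders are of Wiberg's kind, in the IAO basis, at B3LYP-D3(BJ)/def2-SVP. Partner A has given up 0.06 e of charge at the transition state, and partner B has taken up 0.06 e of charge at the transition state. Among the bonds the partners bring along, the saddle point has N9-N2 with a bond order of 1.51 at the transition state, C6-N9 with a bond order of 2.02 and C7-C3 with a bond order of 2.56. Now the two new bonds. The bond order of C6-C7 at the transition state, 0.23, is larger than that of N2-C3, 0.14. In the imaginary mode the motion divides up like this: C6-C7 makes up 76% of the stretching of the two forming bonds in the imaginary mode, and N2-C3 makes up 24% of the stretching of the two forming bonds in the imaginary mode. Along the path C6-C7 changes before N2-C3.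

How far along is the step at that point? C6-C7 has covered 18% of the way to its product bond order at the transition state, and N2-C3 has covered 11% of the way to its product bond order. On average the two forming bonds stand at 14% of their change in bond order. On the position of the saddle point, the blind forecast that the transition state would be early holds: the saddle point is early.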